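`N#Cc1ccc(-c2ccc(-[c:9]3[n:4][s:8][c:7](=O)[o:5]3)o2)cc1`

Start at C9, the ring carbon of the heterocycle that carries the one substituent: a furan ring, joined through a carbon next to the furan oxygen, and that furan bears at its other carbon next to oxygen a benzene ring with a cyano group para to the link. Drawn in full: `N#Cc1ccc(-c2ccc(-[c:9]3[n:4][s:8][c:7](=O)[o:5]3)o2)cc1>>N#Cc1ccc(-c2ccc([C:9]#[N+:4][S-:8])o2)cc1.O=[C:7]=[O:5]`. The step drawn here, read from left to right, is a loss of carbon dioxide from a 1,3,4-oxathiazol-2-one to a nitrile sulfide.

The reactant is one neutral molecule with three rings in a chain: benzene, furan and, at the end, the five-membered heterocycle. Going round that heterocycle, the atoms are C9, N4, S8, C7 and O5, and O5 closes back onto C9. C9 has N4 and O5 as ring neighbours, plus the furan carbon. N4 and S8 carry nothing outside the ring. C7 sits between S8 and O5 and bears a carbonyl oxygen outside the ring. None of the five ring atoms has a hydrogen.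

Two bonds break, C9-O5 and S8-C7, and they share no atom, so the ring is cut into two pieces. One piece is C7 with its two oxygens; the other is the C9, N4, S8 chain, still on the furan. No bond forms between atoms that were unbonded in the reactant. C7-O5 rises to a double bond. C9-N4, the carbon-nitrogen double bond of the ring, rises to a triple bond.

So one molecule gives two. New in the larger one is the triple bond at C9, with a formal plus charge on N4 and a formal minus charge on a terminal S8. New in the smaller one is the second double bond at C7, which makes it carbon dioxide. The benzene ring, the furan and the cyano group are drawn identically on both sides.

Both barriers count from the reactant at its lowest located minimum, at B3LYP-D3(BJ)/def2-SVP, with geometries and harmonic frequencies of that level, as an ideal gas at 298.15 K and 1 atm; in this class one molecule passes through the saddle point. Added here are the changes in zero-point energy and thermal enthalpy and the entropy term, which is minus the temperature times the change in entropy. In electronic energy 35.6 kcal/mol, in free energy 31.9 kcal/mol: this reaction's correction comes to -3.7 kcal/mol. One molecule keeps its translation and nearly all its rotation: the entropy term alone comes to -2.1 kcal/mol. 197 reactions counted for the class: a median correction of -3.4 kcal/mol, four in five between -4.0 kcal/mol and -2.9 kcal/mol; here it lies inside that range. For a further reaction of the class: its electronic barrier less 3.4 kcal/mol, margin 0.6 kcal/mol: enough in at least four of five counted reactions. For this reaction the median correction gives 32.2 kcal/mol, the computed barrier 31.9 kcal/mol: a gap of 0.3 kcal/mol, inside the margin. This step's electronic barrier is better taken from ωB97M-V/def2-TZVP, which on the same geometries gives 44.2 kcal/mol.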